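`C[C:5]#[N+:3][O-:1].O=C1C=C(Cl)C(=O)[CH:10]=[CH:7]1`
`C[C:5]#[N+:3][O-:1].O=C1C=CC(=O)[CH:6]=[C:9]1Cl`

I start with what is drawn. The first molecule is `C[C:5]#[N+:3][O-:1]`. C5 carries the methyl group, N3 sits in the middle with a positive formal charge, and O1 sits at the far end with a negative one. The second molecule is `O=C1C=CC(=O)C(Cl)=C1`, a ring of six carbons with two carbonyl groups and one chlorine. It has two ring double bonds. In one, C7 and C10 each carry a hydrogen, and each is joined to a carbonyl carbon. C10 is joined to the carbonyl carbon that neighbours the chlorine-bearing carbon. In the other, labelled C6 and C9, C6 carries a hydrogen and C9 carries the chlorine. Both of these carbons are also joined to a carbonyl carbon.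

So there is a fork, and I write it out. Each path joins C5 and O1 to the two carbons of one ring double bond, and there are two ways to do that on each double bond. Path 1 forms C5-C7 and O1-C10. Path 2 forms C5-C10 and O1-C7. Path 3 forms C5-C9 and O1-C6. Path 4 forms C5-C6 and O1-C9. The reacting atoms form a ring of five atoms in all four. As drawn, C5-N3 is triple in the dipole and double in the product, and the attacked ring double bond drops to a single bond.

What would one guess from this alone? The forecaster expected that paths 1 and 2 would have lower barriers than paths 3 and 4. It reasoned that the C7-C10 double bond would be open to approach with its two hydrogens. The forecaster thought that the chlorine on C9 would get in the way and would also push electron density back into its double bond. The forecaster reasoned that the inductive pull of chlorine would sharpen the neighbouring carbonyl, and mistakenly took this to make C10 the more electrophilic carbon of its pair, though that carbonyl activates its β carbon, C7. It expected that O1 would carry the larger orbital coefficient and would go best to C10, and that path 1 would therefore lie below path 2. On the chlorinated bond, C5 was thought to be the bulkier end of the dipole. The forecaster expected that path 3 would build a quaternary centre against the chlorine and would have the highest barrier of the four. Path 4 would send the slim O1 to C9 and should lie below path 3.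

Barriers are counted from the separated molecules; unless something else is named they are given in electronic energy, in the gas phase, at ωB97M-V/def2-TZVP//B3LYP-D3(BJ)/def2-SVP.

For the row of barriers, the blind forecast that the barriers would rise in the order path 1, path 2, path 4 and path 3 holds as far as the calculation tells them apart: in rising order of the barrier in electronic energy above the separated molecules at ωB97M-V/def2-TZVP//B3LYP-D3(BJ)/def2-SVP in the gas phase: path 1, 7.6 kcal/mol, and path 2, 7.7 kcal/mol, and path 4, 8.5 kcal/mol, about the same; path 3, 10.4 kcal/mol.

Now I walk each path to its saddle point. By bond order is meant the Wiberg bond order in the IAO basis, at B3LYP-D3(BJ)/def2-SVP.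

Path 1 shows C5-C7 at 2.13 Å and O1-C10 at 2.23 Å at the transition state of path 1. C5-C7 stands at 35% of its change in bond order, and O1-C10 stands at 27% of its change in bond order.

Path 2 shows C5-C10 at 2.15 Å and O1-C7 at 2.21 Å at the transition state of path 2. C5-C10 stands at 34% of its change in bond order, and O1-C7 stands at 29% of its change in bond order.

Path 3 shows C5-C9 at 2.13 Å and O1-C6 at 2.16 Å at the transition state of path 3. C5-C9 stands at 35% of its change in bond order, and O1-C6 stands at 31% of its change in bond order.

Path 4 shows C5-C6 at 2.09 Å and O1-C9 at 2.31 Å at the transition state of path 4. C5-C6 stands at 36% of its change in bond order, and O1-C9 stands at 21% of its change in bond order. At the transition state of path 4, O1-C9 is less advanced than C5-C6.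

Across the set, the transition state is early in all four paths.

I take paths 1 and 2 as a pair. The barrier in electronic energy above the separated molecules at ωB97M-V/def2-TZVP//B3LYP-D3(BJ)/def2-SVP in the gas phase of path 2 and that of path 1 lie 0.1 kcal/mol apart, which counts as about the same. Path 1 and path 2 lie too close to name a winner.

Now path 4 against path 1. The barrier in electronic energy above the separated molecules at ωB97M-V/def2-TZVP//B3LYP-D3(BJ)/def2-SVP in the gas phase of path 4 and that of path 1 lie 0.9 kcal/mol apart, which counts as about the same.

Then path 3 against path 1. The barrier in electronic energy above the separated molecules at ωB97M-V/def2-TZVP//B3LYP-D3(BJ)/def2-SVP in the gas phase of path 3 lies 2.8 kcal/mol above that of path 1.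

The four paths span a range of 2.8 kcal/mol between the lowest and the highest value of the barrier in electronic energy above the separated molecules at ωB97M-V/def2-TZVP//B3LYP-D3(BJ)/def2-SVP in the gas phase in the series.

I turn to the products. In rising order of the reaction energy in electronic energy between the separate, relaxed molecules of the two sides at ωB97M-V/def2-TZVP//B3LYP-D3(BJ)/def2-SVP in the gas phase: path 4, -43.7 kcal/mol; path 1, -41.7 kcal/mol, and path 2, -41.3 kcal/mol, about the same; path 3, -38.5 kcal/mol.

I also want the barriers at the level of the geometries. Path 1 has a barrier on path 1 of 2.8 kcal/mol in electronic energy above the separated molecules at B3LYP-D3(BJ)/def2-SVP in the gas phase. Path 2 has a barrier on path 2 of 3.1 kcal/mol in electronic energy above the separated molecules at B3LYP-D3(BJ)/def2-SVP in the gas phase. Path 3 has a barrier on path 3 of 5.8 kcal/mol in electronic energy above the separated molecules at B3LYP-D3(BJ)/def2-SVP in the gas phase. Path 4 has a barrier on path 4 of 3.7 kcal/mol in electronic energy above the separated molecules at B3LYP-D3(BJ)/def2-SVP in the gas phase.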